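The reaction is `c1cc(-[c:1]2nc[cH:4][n:7][n:6]2)co1.Fc1cccc([C:8]#[CH:5])c1>>Fc1cccc(-[c:8]2[c:1](-c3ccoc3)nc[cH:4][cH:5]2)c1.[N:6]#[N:7]`. In the triazine ring of `[cH:4]1cn[c:1](-c2ccoc2)[n:6][n:7]1`, C1 carries the furan ring and stands between N6 and the unlabelled ring nitrogen. C4 carries a hydrogen and stands between N7 and an unlabelled ring carbon. In `[CH:5]#[C:8]c1cccc(F)c1`, the alkyne carbon C8 carries the benzene ring, whose fluorine is meta to the alkyne, while the terminal carbon C5 carries a hydrogen. As drawn, two bonds form, C4-C5 and C1-C8, and two break, C4-N7 and N6-C1. N6 and N7 depart as dinitrogen, and the new six-membered ring is a pyridine with the furan ring on C1 and the fluorinated benzene ring on the neighbouring C8. The saddle point and the minima on both sides were optimised at B3LYP-D3(BJ)/def2-SVP. The step drawn here, read from left to right, is a Diels-Alder reaction of a triazine or pyridazine with an alkyne in which dinitrogen leaves in the same kinetic step. From the saddle point the path followed at this level leads down to the aromatic ring and dinitrogen and passes the bicyclic adduct's geometry without stopping at a minimum. All other levels here are single points on those structures. How high does the saddle point stand above the two separated reactants, what is the reaction energy, and how far do these numbers differ from level to level? Unless the sentence names something else, read every energy as electronic energy at B3LYP-D3(BJ)/def2-SVP in the gas phase and every barrier as measured from the separated molecules. On the structures as optimised, the calculation gives a barrier of 15.2 kcal/mol in electronic energy above the separated molecules at B3LYP-D3(BJ)/def2-SVP in the gas phase. For the step as a whole, from the reactants to the pyridine and dinitrogen, it finds a -94.1 kcal/mol reaction energy in electronic energy between the separate, relaxed molecules of the two sides at B3LYP-D3(BJ)/def2-SVP in the gas phase. The next single point exchanges the basis set alone and yields a barrier of 19.1 kcal/mol in electronic energy above the separated molecules at B3LYP-D3(BJ)/def2-TZVP//B3LYP-D3(BJ)/def2-SVP in the gas phase. Beside that barrier stands a -93.6 kcal/mol reaction energy in electronic energy between the separate, relaxed molecules of the two sides at B3LYP-D3(BJ)/def2-TZVP//B3LYP-D3(BJ)/def2-SVP in the gas phase. Set against B3LYP-D3(BJ)/def2-SVP, B3LYP-D3(BJ)/def2-TZVP//B3LYP-D3(BJ)/def2-SVP raises the barrier, counted from the separated molecules, by 3.9 kcal/mol; both barriers are in electronic energy in the gas phase. The following single point keeps that basis set, exchanges the functional and delivers a barrier of 24.1 kcal/mol in electronic energy above the separated molecules at ωB97X-D/def2-TZVP//B3LYP-D3(BJ)/def2-SVP in the gas phase. With it comes a -96.4 kcal/mol reaction energy in electronic energy between the separate, relaxed molecules of the two sides at ωB97X-D/def2-TZVP//B3LYP-D3(BJ)/def2-SVP in the gas phase. Set against B3LYP-D3(BJ)/def2-SVP, ωB97X-D/def2-TZVP//B3LYP-D3(BJ)/def2-SVP raises the barrier, counted from the separated molecules, by 8.9 kcal/mol; both barriers are in electronic energy in the gas phase. The remaining single point differs from the optimisation in both functional and basis set, and it yields a barrier of 20.6 kcal/mol in electronic energy above the separated molecules at M06-2X/6-311+G(d,p)//B3LYP-D3(BJ)/def2-SVP in the gas phase. Its counterpart for the whole step is a -96.6 kcal/mol reaction energy in electronic energy between the separate, relaxed molecules of the two sides at M06-2X/6-311+G(d,p)//B3LYP-D3(BJ)/def2-SVP in the gas phase. Set against B3LYP-D3(BJ)/def2-SVP, M06-2X/6-311+G(d,p)//B3LYP-D3(BJ)/def2-SVP raises the barrier, counted from the separated molecules, by 5.4 kcal/mol; both barriers are in electronic energy in the gas phase.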